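`COC(=O)[C:1](C#N)=[N+:7]=[N-:5].C[C:3]#[C:4]Br`

Two bonds have to be made: C1-C4 forms and N5-C3 forms. None breaks outright. The partners are `COC(=O)[C:1](C#N)=[N+:7]=[N-:5]` and `C[C:3]#[C:4]Br`, and the result is `COC(=O)[C@@:1]1(C#N)[N:7]=[N:5][C:3](C)=[C:4]1Br`.

Where do the groups sit? C1 carries the ester group and the cyano group and is joined to N7, which is joined in turn to the terminal N5. In the alkyne, C3 bears the methyl group and C4 bears the bromine. In the drawn product C1-N7 drops to a single bond, and the alkyne's C4-C3 has become a double bond. A five-membered ring of the product holds all these atoms.

What does the saddle point look like? The reacting atoms C1, N7, N5, C3 and C4 form a ring of five atoms there, with the ester's carbonyl group s-cis to the reacting C1-N7 double bond.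

How high is the barrier, and how does the product stand against the starting molecules? A convention comes before the answer: energies are given in electronic energy at B3LYP-D3(BJ)/def2-SVP in the gas phase, unless something else is named, and a barrier is counted from the separated molecules. The optimised structures yield a barrier in electronic energy above the separated molecules at B3LYP-D3(BJ)/def2-SVP in the gas phase that comes to 17.3 kcal/mol. For the whole step the calculation finds a reaction energy of -43.1 kcal/mol in electronic energy between the separate, relaxed molecules of the two sides at B3LYP-D3(BJ)/def2-SVP in the gas phase.

What does the dispersion term contribute to that number? With the term left out, single points on these structures have a barrier in electronic energy above the separated molecules at B3LYP/def2-SVP//B3LYP-D3(BJ)/def2-SVP in the gas phase that comes to 26.6 kcal/mol. Stated as a difference, at B3LYP-D3(BJ)/def2-SVP, in electronic energy, the D3(BJ) dispersion term lowers the barrier, counted from the separated molecules, by 9.3 kcal/mol. The matching value for the whole step is a reaction energy of -34.1 kcal/mol in electronic energy between the separate, relaxed molecules of the two sides at B3LYP/def2-SVP//B3LYP-D3(BJ)/def2-SVP in the gas phase.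

What does a level with another functional and another basis set say of these same structures? The next single points show a barrier in electronic energy above the separated molecules at M06-2X/6-31G(d)//B3LYP-D3(BJ)/def2-SVP in the gas phase that comes to 21.4 kcal/mol. Against the geometry's own level, going from B3LYP-D3(BJ)/def2-SVP to M06-2X/6-31G(d)//B3LYP-D3(BJ)/def2-SVP, in electronic energy in the gas phase, raises the barrier, counted from the separated molecules, by 4.1 kcal/mol. Beside it stands a reaction energy of -47.2 kcal/mol in electronic energy between the separate, relaxed molecules of the two sides at M06-2X/6-31G(d)//B3LYP-D3(BJ)/def2-SVP in the gas phase.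

And with the triple-zeta basis set under the same functional name? Here the computed value is a barrier in electronic energy above the separated molecules at M06-2X/def2-TZVP//B3LYP-D3(BJ)/def2-SVP in the gas phase that comes to 25.3 kcal/mol. As for the shift, going from B3LYP-D3(BJ)/def2-SVP to M06-2X/def2-TZVP//B3LYP-D3(BJ)/def2-SVP, in electronic energy in the gas phase, raises the barrier, counted from the separated molecules, by 8.0 kcal/mol. This level also has a reaction energy of -39.2 kcal/mol in electronic energy between the separate, relaxed molecules of the two sides at M06-2X/def2-TZVP//B3LYP-D3(BJ)/def2-SVP in the gas phase.

One level remains, again with a dispersion term. It comes with a barrier in electronic energy above the separated molecules at PBE0-D3(BJ)/def2-TZVP//B3LYP-D3(BJ)/def2-SVP in the gas phase that comes to 20.2 kcal/mol, and with a reaction energy of -47.1 kcal/mol in electronic energy between the separate, relaxed molecules of the two sides at PBE0-D3(BJ)/def2-TZVP//B3LYP-D3(BJ)/def2-SVP in the gas phase. Set against the starting level, going from B3LYP-D3(BJ)/def2-SVP to PBE0-D3(BJ)/def2-TZVP//B3LYP-D3(BJ)/def2-SVP, in electronic energy in the gas phase, raises the barrier, counted from the separated molecules, by 2.9 kcal/mol.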